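Student: How high is the barrier for turning `C#CC1C=N1` into `C1=CC=NC=1`, and what does the saddle point look like?

Let us begin with what a forecaster could see before any number existed, and what it could not. It could see the two drawn structures, the labelled reaction `[CH:4]#[C:2][CH:5]1[N:3]=[CH:9]1>>[CH:4]1=[C:2]=[CH:5][N:3]=[CH:9]1`, and the list of bonds that change. It could see no energy, no length and no bond order. In the reactant, C5, N3 and C9 make up a three-membered ring, and C5 carries an ethynyl group made of C2 and the terminal carbon C4. In the product, all five of these atoms lie in one five-membered ring. To get there, C9-C5 breaks and C9-C4 forms, while N3 stays attached to both C5 and C9.

From this the forecaster reasoned as follows. It pictured C9 swinging away from C5 and being caught by the outer end of the triple bond. The forecaster thought that cleaving the ring bond alone would be costly, but that the bond made to C4 in the same motion should pay part of that cost back. The forecaster judged that the product ring would offer no great thermodynamic pull. It reasoned that the saddle point should therefore sit in the middle of the path, and that the barrier should be of the kind a thermal rearrangement can cross. For the geometry, it expected C9-C5 to be stretched well past a normal single bond. It expected C9-C4 to be partly made at a somewhat greater distance than that.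

Now to the calculation, starting with the geometry. At the saddle point the reacting atoms C9, C5, C2 and C4 form a ring of four atoms, and the path runs in one stage. The new contact comes out as C9-C4 at 1.82 Å at the transition state, against C9-C4 at 1.39 Å at the product end of the path. On this distance, the blind forecast of 2.10 Å for C9-C4 at the transition state was 0.28 Å too long. The old ring bond starts from C9-C5 at 1.46 Å at the reactant end of the path, and the optimised saddle point has C9-C5 at 1.51 Å at the transition state. The forecast of 1.98 Å for C9-C5 was 0.47 Å too long.

How far have the two bonds come in electronic terms? A convention is needed for that: by bond order is meant the Wiberg bond order in the IAO basis, by charge the IAO charge, at B3LYP-D3(BJ)/def2-SVP. The analysis yields a bond order of 0.54 for C9-C4 at the transition state and a bond order of 0.72 for C9-C5. Counted as progress, C9-C4 has covered 36% of the way to its product bond order, and C9-C5 has covered 28% of the way to its product bond order. Across the pair, on average the two forming and breaking bonds stand at 32% of their change in bond order. Where the saddle point lies on the path is thereby settled: the blind forecast that the transition state would be central does not hold: this is an early transition state.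

That leaves the energies, and they need a convention as well: what follows is electronic energy at ωB97M-V/def2-TZVP on geometries from B3LYP-D3(BJ)/def2-SVP in the gas phase wherever nothing else is named, with each barrier counted from the minimum at the reactant end of the path. Between the two ends the calculation finds a 19.1 kcal/mol reaction energy in electronic energy between the minima at the two ends of the path at ωB97M-V/def2-TZVP//B3LYP-D3(BJ)/def2-SVP in the gas phase. For the climb itself there are three levels to set side by side. One of them gives a barrier in electronic energy above the minimum at the reactant end of the path at B3LYP-D3(BJ)/def2-SVP in the gas phase that comes to 84.4 kcal/mol. A second gives a barrier in electronic energy above the minimum at the reactant end of the path at M06-2X/def2-TZVP//B3LYP-D3(BJ)/def2-SVP in the gas phase that comes to 79.8 kcal/mol. The third, which answers your question, has a barrier in electronic energy above the minimum at the reactant end of the path at ωB97M-V/def2-TZVP//B3LYP-D3(BJ)/def2-SVP in the gas phase that comes to 81.3 kcal/mol. As for the height, the blind forecast of 32.0 kcal/mol for the barrier in electronic energy above the minimum at the reactant end of the path at ωB97M-V/def2-TZVP//B3LYP-D3(BJ)/def2-SVP in the gas phase was 49.3 kcal/mol too low.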